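Student: Which bonds have to be made and broken in `Fc1ccc([N+:6]([BH3-:3])=[CH2:9])cc1>>Fc1ccc([N:6]([BH2:3])[CH3:9])cc1`?

Tutor: H3-C9 has to be made, and B3-H3 has to be broken. The step drawn here, read from left to right, is a hydride shift from boron to carbon in the Lewis adduct of a borane and an imine. The step starts from the Lewis adduct of the borane and the imine, and the B-N bond stays; the saddle point and the path are computed here for that adduct alone, in the gas phase. Start with the left side of the drawing. N6 carries a formal positive charge and has three neighbours: B3, C9 and a benzene ring with a fluorine para to N6. C9 is a methylene end, doubly bonded to N6 and bearing two hydrogens. B3 carries a formal negative charge and bears three hydrogens, one of which is H3. H3 passes from B3 to C9. C9-N6 drops to a single bond. On the right side, C9 is a methyl carbon with the former H3 as its third hydrogen, and B3 bears the two remaining hydrogens. N6 has three single bonds there, B3 has three neighbours, and neither atom carries a formal charge.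

The zero of every barrier is the reactant at its lowest located minimum; no structure was relaxed in a solvent model: each such model acts on the gas-phase geometries as they are; the barriers told here are electronic energies, all at B3LYP-D3(BJ)/def2-SVP. From the gas phase to a conductor-like polarizable continuum model of toluene this step's barrier goes from 27.0 kcal/mol to 28.6 kcal/mol: a change of +1.6 kcal/mol. Among the steps counted for the class, 108 in all, the shifts centre on a median of +1.4 kcal/mol, with eight of ten inside +1.0 kcal/mol to +1.8 kcal/mol; this step is one of the counted; it lies within that span. If a further step of this class is in question, add 1.4 kcal/mol to the value in the gas phase, and the result estimates that step's barrier in the conductor-like model of toluene; that estimate has a margin of 0.4 kcal/mol (so far does the span reach from its median); no error of a continuum model is in that margin, only the spread of the shift. This step's barrier by the rule is 27.0 kcal/mol plus 1.4 kcal/mol, which is 28.4 kcal/mol, while the conductor-like model of toluene gives 28.6 kcal/mol, so that 0.2 kcal/mol lies between the two, inside the margin; without the 1.4 kcal/mol of the rule the gap is 1.6 kcal/mol.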